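`O=[S@@:4]1[CH2:1][CH:5]=[CH:7][CH2:6][O:3]1>>O=[S:4]=[O:3].[CH2:1]=[CH:5][CH:7]=[CH2:6]`

`O=[S@:4]1[CH2:1][C:5](c2c(F)c(F)c(F)c(F)c2F)=[CH:7][CH2:6][O:3]1>>O=[S:4]=[O:3].Fc1c(F)c(F)c([C:5](=[CH2:1])[CH:7]=[CH2:6])c(F)c1F`

The pair shown is made of two reactions of a single class: from left to right as drawn, a retro-hetero-Diels-Alder loss of sulfur dioxide from a sultine to a diene each time.

One thing separates the two drawings: C5 carries a hydrogen atom in the hydrogen member and a pentafluorophenyl ring in the pentafluorophenyl member. On the left-hand side of each reaction stands one molecule, a six-membered ring that runs S4, C1, C5, C7, C6, O3 and back to S4. S4 also carries an oxygen outside the ring by a double bond, and C5 and C7 are joined by a double bond. On the right-hand side stand two molecules: sulfur dioxide, made of S4, O3 and that outer oxygen, and an open-chain diene running C1, C5, C7, C6. C1-S4 breaks and C6-O3 breaks. C1-C5 rises to a double bond, C7-C6 rises to a double bond, O3-S4 rises to a double bond, and C5-C7 drops to a single bond. The pentafluorophenyl group sits directly on an atom whose bonds change. On the left-hand side, C5 is a ring carbon next to C1, the carbon bonded to S4, and two bonds from C6, the carbon bonded to O3. On the right-hand side, C5 is an inner carbon of the diene, double-bonded to C1 and single-bonded to C7.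

The same structures, optimised at B3LYP-D3(BJ)/def2-SVP, are used for both kinds of energy, and the harmonic frequencies come from that level; right-hand side less left-hand side, taken between the separate, relaxed molecules of the two sides: that is either member's reaction energy; lower means further towards the negative; at 1.0 kcal/mol or less apart, two reaction energies are too close to call; the reaction energies compared come from the single level B3LYP-D3(BJ)/def2-SVP, for the gas phase; the conditions behind a free energy are an ideal gas at 1 atm for each molecule, and 298.15 K; two product molecules have more free motion than the one reactant had, and only the free energy counts that gain of entropy.

For the reaction energy in electronic energy the calculation returns 14.4 kcal/mol for the hydrogen member and 16.1 kcal/mol for the pentafluorophenyl member; the two differ by 1.7 kcal/mol, with the hydrogen member the lower.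

The hydrogen member has a reaction energy of -1.6 kcal/mol in free energy, the pentafluorophenyl member one of -0.4 kcal/mol: the hydrogen member is lower in reaction energy by 1.2 kcal/mol.

The difference, the pentafluorophenyl member's reaction energy less the hydrogen member's, is what a formal exchange would cost or give: the pentafluorophenyl member's reaction forwards together with the hydrogen member's backwards.

From electronic energy to free energy, -16.0 kcal/mol is the shift of the hydrogen member's reaction energy and -16.5 kcal/mol that of the pentafluorophenyl member's; with its sign, the difference is +1.7 kcal/mol before and +1.2 kcal/mol after the change, 0.5 kcal/mol apart.

In this class, where 240 pairs of 221 reactions are counted, a pair's difference changes by a median of 0.4 kcal/mol, against 16.3 kcal/mol for a reaction energy alone, both as sizes; in eight pairs out of ten the change is 0.7 kcal/mol or less; ranking is possible in electronic energy for 132 pairs: in free energy the ranking comes out the same in 121, opposite in none, too close to call in 11; that count includes this pair.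

For a pair of the class that was not counted, the difference in electronic energy is kept as the estimate in free energy, with 0.7 kcal/mol either way covering eight cases out of ten; in 121 of the 132 ranked pairs the lower member stays the same; for a single reaction energy the median shift is 16.3 kcal/mol, two times the difference's 0.4 kcal/mol or more; what is measured is the change of the kind of energy, not the error of the harmonic treatment.

For this pair the rule is off by 0.5 kcal/mol, a miss within the 0.7 kcal/mol that covers eight pairs in ten; the ranking is the same both times: the hydrogen member lies lower in electronic energy and in free energy.

How often such an estimate holds was counted on some computed cases of the class; for further cases it may hold less often.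

The def2-SVP basis is too small for the bonds of oxidised sulfur. The electronic reaction energies are better taken from ωB97M-V/def2-TZVP, which on the same geometries gives +8.8 kcal/mol for the hydrogen member and +9.3 kcal/mol for the pentafluorophenyl member. By those values the two reaction energies are too close to rank. In free energy, by the same corrections as above, they become -7.2 kcal/mol for the hydrogen member and -7.2 kcal/mol for the pentafluorophenyl member, so there the two reaction energies are too close to rank.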